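The forecaster's first thought on seeing the structures would go to the small ring on the left. The step as drawn is `COC(OC)[C@@H:2]1[C:8](=O)[CH:1]=[C:7]1Cl>>COC(OC)/[CH:2]=[C:7](/Cl)[CH:1]=[C:8]=O`. The left-hand molecule has a four-membered ring. Its ring atoms are C2, C8, C1 and C7. C8 is the carbonyl carbon, C7 carries the chlorine, and a double bond joins C7 to C1. C2 is the saturated ring carbon, and it carries a hydrogen and the acetal group. On the right the ring is gone and the chain runs from C2 through C7 and C1 to C8, which ends in the oxygen. The acetal group stays on C2 and the chlorine stays on C7. C8-C2 breaks. C1-C7 drops to a single bond. C7-C2 rises to a double bond, and C8-C1 rises to a double bond.

As drawn, from left to right, this step is an electrocyclic ring opening of a cyclobutenone to a vinylketene.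

The forecaster reasoned that the carbonyl at C8 should weaken C8-C2. It reasoned that the same carbonyl should stabilise the developing ketene. The opening should then be much easier than in a ring lacking that carbonyl. The chlorine on C7 should help a little by stabilising the developing allylic character at C7 and C1. The forecaster mistakenly took the acetal group on C2 to rotate outward (the drawn product, with the acetal cis to C1, requires inward rotation), and on that premise expected it to lower the barrier a little further by donating into the breaking bond. The forecaster judged that the product would be only moderately more stable than the reactant. The forecaster concluded that the transition state should therefore sit centrally along the path. At that point C8-C2 should be stretched past a normal single bond and should still be some way from broken. The conjugation of the new diene should be only partly developed there. Those thoughts would lead to one estimate for the barrier and one for the C8-C2 distance.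

Now the calculation, beginning with the bond that opens the ring. The optimised structures have a C8-C2 distance of 1.57 Å at the reactant end of the path and a C8-C2 distance of 2.14 Å at the transition state. The forecast of 2.05 Å for C8-C2 was 0.09 Å too short, which counts as a hit.

Next comes the energy of the step. What follows is electronic energy at ωB97M-V/def2-TZVP on geometries from B3LYP-D3(BJ)/def2-SVP in the gas phase wherever nothing else is named, with each barrier counted from the reactant at its lowest located minimum. Across the whole step the calculation has a reaction energy of -0.7 kcal/mol in electronic energy between the separate, relaxed molecules of the two sides at ωB97M-V/def2-TZVP//B3LYP-D3(BJ)/def2-SVP in the gas phase. The surroundings get a check before the climb itself is scored. Going from the gas phase to the SMD (solvation model based on density) continuum model of acetonitrile at B3LYP-D3(BJ)/def2-SVP, in electronic energy, raises the barrier, counted from the reactant at its lowest located minimum, by 1.7 kcal/mol. Going from the gas phase to the SMD (solvation model based on density) continuum model of toluene at B3LYP-D3(BJ)/def2-SVP, in electronic energy, raises the barrier, counted from the reactant at its lowest located minimum, by 1.1 kcal/mol. The same saddle point can then be scored by several methods. On the geometries optimised at B3LYP-D3(BJ)/def2-SVP, the saddle point's and those of the minima on both sides, the barrier in electronic energy above the reactant at its lowest located minimum in the gas phase comes to 25.7 kcal/mol at B3LYP-D3(BJ)/def2-SVP, 26.6 kcal/mol at B3LYP/6-31G(d), 29.9 kcal/mol at ωB97X-D/6-311+G(d,p), 31.3 kcal/mol at ωB97X-D/def2-SVP and 29.0 kcal/mol at ωB97M-V/def2-TZVP. The blind forecast of 27.0 kcal/mol for the barrier in electronic energy above the reactant at its lowest located minimum at ωB97M-V/def2-TZVP//B3LYP-D3(BJ)/def2-SVP in the gas phase was 2.0 kcal/mol too low, which counts as a hit.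

That leaves the look of the saddle point, bond by bond. Charges are IAO charges and bond orders are Wiberg bond orders in the IAO basis, at B3LYP-D3(BJ)/def2-SVP. Three of the changing bonds stand at a bond order of 0.39 for C8-C2 at the transition state, a bond order of 1.32 for C8-C1 and a bond order of 1.32 for C7-C2. The remaining bond of the four shows a bond order of 1.39 for C1-C7. C8-C2 has covered 61% of the way to its product bond order. The two atoms of the breaking bond can be followed as well. The carbonyl carbon goes from a charge of 0.38 e on C8 at the reactant end of the path to a charge of 0.42 e on C8 at the transition state. Its partner goes from a charge of -0.18 e on C2 at the reactant end of the path to a charge of -0.26 e on C2 at the transition state. Along the path the bonds change in one stage. The blind forecast that the transition state would be central does not hold: the transition state is late.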